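`C[C-:3]=[N+:5]=[CH:8]C.N[CH:7]=O`

Note to self, what sits on the reacting atoms: C3 carries a methyl group and a formal negative charge, C8 a methyl group and one hydrogen, and C7 an amino group, a carbonyl oxygen and H7, in `C[C-:3]=[N+:5]=[CH:8]C.N[CH:7]=O>>C/[CH:3]=[N:5]/[CH:8](C)[C:7](N)=O`. This step is classed by the bonds that change in it: a carbon-carbon bond forms, a carbon-hydrogen bond forms, a carbon-hydrogen bond breaks and a carbon-nitrogen double bond becomes a single bond; the other members are steps that start from two molecules, taken from a public data set and computed anew, that share this pattern. The sorting looks at the changing bonds and at which of them share an atom, at nothing beyond in the molecules; the members hold up to 9 non-hydrogen atoms. The first molecule, `C[C-:3]=[N+:5]=[CH:8]C`, is an open chain: N5 sits in its middle with a formal positive charge and double bonds to both C3 and C8, and the molecule is neutral overall. The second, `N[CH:7]=O`, is formamide, and H7 is its formyl hydrogen, the one on the carbonyl carbon C7. As drawn, C3 has no hydrogen of its own. Between the two molecules, C7-H7 breaks and C3-H7 forms, and C8-C7 forms and joins the formamide carbon to the chain. C8-N5 drops to a single bond. The product, `C/[CH:3]=[N:5]/[CH:8](C)[C:7](N)=O`, is one open molecule with no formal charges: C3 now bears the former H7 beside its methyl group and a double bond to N5, and C8 bears the amide carbon C7 beside its methyl group and hydrogen. Geometries from B3LYP-D3(BJ)/def2-SVP; on them electronic energies in the gas phase, barriers from the separated molecules. From B3LYP/def2-SVP to B3LYP-D3(BJ)/def2-SVP this step's barrier goes from 22.9 kcal/mol to 17.3 kcal/mol: by -5.6 kcal/mol. Its class, 54 steps computed alike, has a median of -5.5 kcal/mol for that change, with eight of ten from -7.0 kcal/mol to -4.3 kcal/mol: this step lies inside that span. Add the class's median to a barrier at B3LYP/def2-SVP: in eight of ten or more of these steps the sum lay within 1.5 kcal/mol of the barrier at B3LYP-D3(BJ)/def2-SVP; on a next step of the class allow for as much. With nothing added this step's barrier at B3LYP/def2-SVP lies 5.6 kcal/mol from the one at B3LYP-D3(BJ)/def2-SVP; the class's median brings it to 17.4 kcal/mol, which is 0.1 kcal/mol off: within the allowance. This step is itself among the 54 steps counted.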